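Straight off the drawing, `CC(C)(C)[C:1]1=[CH:8][CH2:3]C[CH2:6]1>>CC(C)(C)[C:1]1=[CH:6]C[CH:3]=[CH:8]1.[H][H]`, the one substituent on the ring is a tert-butyl group, on C1, right next to C6, one of the two carbons that give up a hydrogen. The step drawn here, read from left to right, is a loss of dihydrogen from a five-membered ring (a 1,4-elimination across the ring). The left side is one molecule, `CC(C)(C)[C:1]1=[CH:8][CH2:3]C[CH2:6]1`: a five-membered carbon ring with one double bond, between C1 and C8. The right side is two molecules: `CC(C)(C)[C:1]1=[CH:6]C[CH:3]=[CH:8]1`, again a five-membered carbon ring, now with two double bonds, and dihydrogen, `[H][H]`. The one new bond is H3-H6, between two hydrogens that start on different ring carbons. C3-H3 and C6-H6 are the two bonds that break. C3 and C6 are both methylene carbons on the left, with two hydrogens each, and each carries one hydrogen on the right. C3-C8 rises to a double bond, C1-C6 rises to a double bond, and C8-C1 drops to a single bond.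

Both reaction energies are differences between the separate, relaxed molecules of the two sides, product side less reactant side; everything here is at B3LYP-D3(BJ)/def2-SVP in the gas phase, the geometries and harmonic frequencies too; in this class one molecule becomes two. For this step the calculation gives a reaction energy of 32.4 kcal/mol in electronic energy and of 23.4 kcal/mol with zero-point energy: its correction is -9.0 kcal/mol. Every vibration keeps some energy even at absolute zero, its zero-point energy; two molecules made from one have fewer vibrations together than the one had. Across all classes, over 8,144 computed steps in which one molecule becomes two (none larger than 24 non-hydrogen atoms), the corrections centre on a median of -3.8 kcal/mol, with four in five between -5.0 kcal/mol and -2.4 kcal/mol; so a step of no known class is estimated by its electronic reaction energy less 3.8 kcal/mol, with 1.4 kcal/mol as the margin. In this one class 210 steps are counted: median correction -7.7 kcal/mol, four fifths of them between -8.9 kcal/mol and -7.6 kcal/mol; this step lies under that range. Knowing the class sharpens the estimate: take 7.7 kcal/mol off the electronic reaction energy of a further step to reach the one with zero-point energy, margin 1.2 kcal/mol (how far that range reaches from its median); such a margin covers the correction alone and says nothing of how accurate either reaction energy is. For this step the coarser estimate is 28.6 kcal/mol, the computed value 23.4 kcal/mol: 5.2 kcal/mol away, outside the coarser rule's margin of 1.4 kcal/mol. The class's rule on this step: 32.4 kcal/mol less 7.7 kcal/mol gives 24.7 kcal/mol, 1.3 kcal/mol from the computed 23.4 kcal/mol, outside the class's margin of 1.2 kcal/mol; on this step the class's rule is the closer of the two.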